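The reactant is `C/[C:7]([O:4][CH:1]=O)=[C:8](/C)N`. C7 and C8 are joined by a double bond, and each of them carries a methyl group. C7 also bears O4, and O4 carries the formyl carbon C1, which has its own carbonyl oxygen and one hydrogen. C8 bears the amino group.

The product is `C[C:7](=[O:4])[C:8](C)(N)[CH:1]=O`. Here C1 sits on C8, which now has four substituents other than hydrogen: a methyl group, the amino group, the formyl group and C7. The new bond C8-C1 forms. The old bond C1-O4 breaks. C7-O4 rises to a double bond, and C7-C8 drops to a single bond. The reacting atoms C7, O4, C1 and C8 make a ring of four atoms at the transition state.

What would one expect from these structures alone? The forecaster pictured the step as an acylation inside one molecule. It reasoned that C8 should act as the nucleophilic end of an enamine (a mistake, since C8 bears the amino group and that end is C7), and that C1 should be the electrophilic partner. The forecaster therefore expected the carbon-carbon bond to be made ahead of the loss of the carbon-oxygen bond, with C1 expected to turn roughly tetrahedral in between. The path should then show two stages over a single saddle point, in the forecaster's view.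

On the position of the saddle point, the forecaster argued that a product thought to be more stable would pull it toward the reactant side. It reasoned that the four-membered arrangement would push it back again, so that the guess was a central one. The forecaster thought the amino group should ease the climb, and it guessed the height accordingly.

Two conventions are needed for the walk along the path. For the energies, what follows is electronic energy at B3LYP-D3(BJ)/def2-SVP in the gas phase wherever nothing else is named, with each barrier counted from the minimum at the reactant end of the path. For the bonds, bond orders are Wiberg bond orders in the IAO basis and charges are IAO charges.

Where is the top of the path, and how do C8-C1 and C1-O4 stand there? 57% into the stretch of the path in which the bonds change, the electronic energy at B3LYP-D3(BJ)/def2-SVP in the gas phase stands at 43.8 kcal/mol above the minimum at the reactant end of the path; C8-C1 is 2.05 Å long (bond order 0.41), C1-O4 is 1.71 Å long (0.55).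

How does that place compare with the whole stretch? The blind forecast that the transition state would be central holds: judged by how far the bond changes have come, the transition state is central.

Which of the two bonds moves ahead of the other? C8-C1 reaches half of its change at 60% of the stretch of the path in which the bonds change, and C1-O4 reaches half of its change at 58% of that stretch. The blind forecast that C8-C1 would change before C1-O4 along the path stays open: the calculation does not settle it.

As to the number of stages, the forecast that the path would run in two stages does not hold: the path runs in one stage.

What remains is the end of the stretch, where the formyl carbon has changed its partner. 100% into the stretch of the path in which the bonds change, the electronic energy at B3LYP-D3(BJ)/def2-SVP in the gas phase stands at 12.5 kcal/mol above the minimum at the reactant end of the path; C8-C1 is 1.61 Å long (bond order 0.87), C1-O4 is 2.31 Å long (0.06).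

How high is the climb? The path has a barrier in electronic energy above the minimum at the reactant end of the path at B3LYP-D3(BJ)/def2-SVP in the gas phase that comes to 43.8 kcal/mol. A second energy on the same geometries yields a barrier in electronic energy above the minimum at the reactant end of the path at ωB97M-V/def2-TZVP//B3LYP-D3(BJ)/def2-SVP in the gas phase that comes to 45.2 kcal/mol.

Now the height: the blind forecast of 30.0 kcal/mol for the barrier in electronic energy above the minimum at the reactant end of the path at B3LYP-D3(BJ)/def2-SVP in the gas phase lies 13.8 kcal/mol under the calculated value.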